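Let us put on the board what the forecaster could see, and what not. It had the two drawn structures, the list of bonds that change, and the question. It had no number from any calculation.

The reactant is `C/[N:2]=[N+:6](/[O-:4])[CH2:3]C`. N6 carries a formal positive charge, the oxide oxygen O4 and the ethyl group through C3. N6 is also double-bonded to N2, which bears a methyl group. The product is `C/[N:2]=[N:6]/[O:4][CH2:3]C`. There the ethyl group sits on O4, and the formal charges are gone. Between the two pictures C3-N6 breaks and C3-O4 forms. The three atoms C3, O4 and N6 make a ring of three atoms at the transition state.

Now the forecaster's reasoning, in short. The forecaster reasoned that a saturated carbon shifting between two neighbouring atoms with lone pairs would have poor orbital overlap. It reasoned that the system would have to accept an unfavourable geometry at the migrating carbon or come close to a radical pair or an ion pair. Both partial bonds were therefore expected to be stretched beyond ordinary single-bond lengths, and the barrier was expected to be high. The forecaster thought that a primary carbon would give little support to radical or cationic character at C3, and that the methyl group on C3 would help only slightly. On the geometry, the forecaster expected each of the two bonds to be stretched by a like amount from its intact length. The forecaster concluded that the transition state should be central.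

We turn to the calculation.

The RGD1 data set reports no path followed from this saddle point at a DFT level; it assigned the saddle point to this reaction with a trained classifier. The saddle point and the energies are the set's: electronic energies at B3LYP-D3/TZVP in the gas phase, each side as the set optimised it. Ours, at B3LYP-D3(BJ)/def2-SVP on the set's geometries, are the bond orders (Wiberg, IAO basis) and the IAO charges.

We look at the three-atom ring, beginning with the bond that forms. The optimised saddle point has a C3-O4 distance of 2.06 Å at the transition state. Concerning this distance, the forecast of 2.00 Å for C3-O4 is 0.06 Å shorter than the calculated value and counts as a hit. The bond that breaks comes next, and here we find a C3-N6 distance of 1.99 Å. The forecast of 2.05 Å for C3-N6 is 0.06 Å longer than the calculated value and counts as a hit.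

Lengths are one measure, and bond orders are another. At the migrating carbon we read a bond order of 0.30 for C3-O4 and a bond order of 0.38 for C3-N6. The two bonds that only change their order show a bond order of 1.27 for O4-N6 and a bond order of 1.70 for N6-N2. How far has each bond at C3 come? As shares of the change between reactant and product, C3-O4 stands at 27% of its change in bond order, and C3-N6 stands at 58% of its change in bond order. At the transition state, C3-O4 is less advanced than C3-N6. Over the pair, on average the two forming and breaking bonds stand at 43% of their change in bond order at the transition state. As to where the saddle point sits between the two sides, the blind forecast that the transition state would be central holds: the saddle point is central.

That leaves the energies. For the two sides set against each other, the calculation gives a reaction energy of -8.9 kcal/mol. For the way back we have a reverse barrier above the product that comes to 67.4 kcal/mol. In the forward direction the shift of the ethyl group has a 58.5 kcal/mol barrier above the reactant. For this height, the blind forecast of 65.0 kcal/mol for the barrier lies 6.5 kcal/mol over the calculated value.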